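Groups first, straight off the drawing: `C=CC[N:1]=[N+:3]=[N-:7].NC(=O)[CH:5]=[CH2:6]>>C=CC[N:1]1[N:3]=[N:7][CH2:6][C@@H:5]1C(N)=O`. As drawn, from left to right, this step is a 1,3-dipolar cycloaddition of an azide to an alkene.

On the left stands allyl azide, `C=CC[N:1]=[N+:3]=[N-:7]`, with its three nitrogens in a chain. N1 carries the allyl group through a methylene carbon. N3, in the middle of the chain, carries the formal positive charge. N7, at the end, carries the formal negative charge and has no substituent. The carbon-carbon double bond at the far end of the allyl group has no label and stands unchanged on the right. The partner is acrylamide, `[CH2:6]=[CH:5]C(N)=O`, a primary amide on a vinyl group. C5 holds one hydrogen and is bonded directly to the carbonyl carbon of the amide. C6 is the methylene end of the double bond, with two hydrogens and no substituent.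

As drawn, the nitrogen with the allyl group is joined to the carbon with the amide group, and the nitrogen with no substituent is joined to the methylene end. Two bonds form in this step: N1-C5 and N7-C6. C5-C6 drops to a single bond, and N1-N3 drops to a single bond.

What is new in the product, `C=CC[N:1]1[N:3]=[N:7][CH2:6][C@@H:5]1C(N)=O`, is a five-membered ring made of N1, N3, N7, C6 and C5, with a double bond between N3 and N7 and no formal charges. N1 now bears the allyl group and two ring neighbours. C5 is now a stereocentre, drawn as a single configuration, and bears the amide group and one hydrogen.

Counted from the separated molecules; in this class two molecules meet at the saddle point; all at B3LYP-D3(BJ)/def2-SVP in the gas phase, the geometries and harmonic frequencies too. Zero-point energy is what a molecule's vibrations keep at absolute zero; a barrier takes in its change from starting point to saddle point. A correction of +1.1 kcal/mol leads from 11.0 kcal/mol in electronic energy to 12.1 kcal/mol with zero-point energy. Four in five of 470 counted reactions of the class show a correction from +0.9 kcal/mol to +1.4 kcal/mol, median +1.1 kcal/mol. Adding 1.1 kcal/mol to the electronic barrier of each of these reactions gave the one with zero-point energy to within 0.3 kcal/mol in at least four cases in five: the margin to keep. Here: 12.1 kcal/mol by the sum, 12.1 kcal/mol by the calculation: 0.0 kcal/mol apart, inside the margin. B3LYP-D3(BJ)/def2-SVP puts this step's electronic barrier too low: on the same geometries ωB97M-V/def2-TZVP gives 18.6 kcal/mol.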